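`[H]/[O+:8]=[C-:2]/C(C)(C=[CH2:9])NN`

On seeing the structures, the forecaster thought of an intramolecular carbene insertion. The forecaster pictured C2 as a carbon with a lone pair and an empty orbital, and it reasoned that the neighbouring hydroxy group would feed that empty orbital. The forecaster argued that this donation should make C2 a reluctant attacker. A vinylic bond from carbon to hydrogen was expected to be harder to open than an alkylic one. The forecaster also reasoned that the closing of the small product ring would force the reacting atoms into a tight triangle. From these three points it expected a barrier above that of an ordinary insertion of this kind. Against them the forecaster argued that quenching the carbene should release much energy, and it thought that this would pull the saddle point toward the reactant side. Weighing both, the forecaster concluded that the transition state should be central. The forecaster pictured the breaking bond to hydrogen as stretched but not gone, and it expected the new bond to hydrogen to be the longer of the two.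

What can be read off the drawings is this. The reactant is `[H]/[O+:8]=[C-:2]/C(C)(C=[CH2:9])NN`. C2 bears the hydroxy oxygen O8 and is bonded to a quaternary carbon that carries a methyl group, a hydrazino group and a vinyl group; C9 is the terminal carbon of that vinyl group, and H9 is one of its hydrogens. The product is `CC1(NN)C=[CH:9][CH:2]1[OH:8]`, a cyclobutene. Between the two drawings C2-H9 forms, C2-C9 forms and C9-H9 breaks. The reacting atoms C2, C9 and H9 make a ring of three atoms at the transition state.

For the geometry of that ring the calculation gives 1.21 Å for C2-H9 and 2.17 Å for C2-C9 and 1.46 Å for C9-H9 at the transition state. A word on definitions is needed here: the bond orders are of Wiberg's kind, in the IAO basis and the charges are IAO charges, at B3LYP-D3(BJ)/def2-SVP on the data set's geometries. On that footing the calculation finds a C2-H9 bond order of 0.64 at the transition state, a C2-C9 bond order of 0.56 and a C9-H9 bond order of 0.29. The bond to oxygen has a C2-O8 bond order of 1.20. On how far each has come: C2-H9 has made 69% of its change in bond order, and C9-H9 has made 70% of its change in bond order. For the ring-closing bond, C2-C9 has made 56% of its change in bond order. As one figure, on average the three forming and breaking bonds stand at 65% of their change in bond order. The charges in the triangle come out as -0.02 e on C2, 0.18 e on H9 and -0.28 e on C9.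

The question of height comes next, and its convention must be fixed: barriers are counted from the reactant as the data set optimised it on its own; unless something else is named they are given in electronic energy, in the gas phase, at B3LYP-D3/TZVP. The RGD1 data set gives the energies, at B3LYP-D3/TZVP; ours, on the set's geometries, are the bond orders and charges, at B3LYP-D3(BJ)/def2-SVP; the set assigned the saddle point to this reaction with a trained classifier, and it reports no path followed from it at a DFT level. The calculation gives a barrier in electronic energy at B3LYP-D3/TZVP in the gas phase (above the reactant as the data set optimised it on its own) that comes to 43.4 kcal/mol. Between the two sides it gives a reaction energy of -28.9 kcal/mol in electronic energy at B3LYP-D3/TZVP in the gas phase (between the molecules of the two sides, each as the data set optimised it on its own). For the back reaction it gives a 72.3 kcal/mol reverse barrier in electronic energy at B3LYP-D3/TZVP in the gas phase (above the product as the data set optimised it on its own).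

The verdicts can now be taken item by item. On the height: the blind forecast of 30.0 kcal/mol for the barrier in electronic energy at B3LYP-D3/TZVP in the gas phase (above the reactant as the data set optimised it on its own) was 13.4 kcal/mol too low. On the position of the saddle point: the blind forecast that the transition state would be central does not hold: the saddle point is late. On the forming bond to hydrogen: the blind forecast of 1.45 Å for C2-H9 at the transition state was 0.24 Å too long. On the breaking bond to hydrogen: the forecast of 1.30 Å for C9-H9 was 0.16 Å too short.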